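`[CH3:5][OH:3].CCC[C@@H](C)[CH:9]=[O:2]`

Bonds to keep track of: H5-C9 and H3-O2 have to be made, H5-C5 and O3-H3 have to be broken, in `[CH3:5][OH:3].CCC[C@@H](C)[CH:9]=[O:2]>>[CH2:5]=[O:3].CCC[C@@H](C)[CH2:9][OH:2]`. The step drawn here, read from left to right, is an uncatalysed transfer of two hydrogens from an alcohol to a carbonyl group.

The alcohol is methanol, `[CH3:5][OH:3]`. C5 carries three hydrogens, one of them H5, and a single bond to O3, and O3 carries H3. The carbonyl partner is an aldehyde, `CCC[C@@H](C)[CH:9]=[O:2]`. Its carbonyl carbon C9 is double-bonded to O2 and carries one hydrogen, which has no label and stays where it is. The remaining substituent on C9 is a stereocentre: a carbon bearing one hydrogen, a methyl group and a propyl chain. None of the bonds at that stereocentre is among those that change, and its drawn configuration is the same on both sides. Neither molecule carries a formal charge. The reacting heavy atoms are four, C5, O3, O2 and C9, and the hydrogens H3 and H5 are the two that change partners. H5 passes from C5 to C9, between the two carbons. H3 passes from O3 to O2, between the two oxygens.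

On the product side, C5-O3 rises to a double bond, giving formaldehyde, `[CH2:5]=[O:3]`, and C5 now bears two hydrogens. C9-O2 drops to a single bond, giving the primary alcohol `CCC[C@@H](C)[CH2:9][OH:2]`: C9 now bears the former H5 beside its original hydrogen, and O2 bears the former H3.

The geometries come from B3LYP-D3(BJ)/def2-SVP; the barriers, electronic energies in the gas phase, count from the separated molecules. This step's barrier is 29.5 kcal/mol at M06-2X/def2-TZVP and 30.8 kcal/mol at ωB97M-V/def2-TZVP: it moves by +1.3 kcal/mol. For that change the class's median is +1.3 kcal/mol over 123 steps computed alike; eight of ten lie between +1.0 kcal/mol and +1.6 kcal/mol; this step lies inside that span. In eight of ten or more of these steps the class's median, added to the barrier at M06-2X/def2-TZVP, gave the barrier at ωB97M-V/def2-TZVP to within 0.3 kcal/mol: on a next step of the class computed alike allow for that much. For this step the sum is 30.8 kcal/mol and the barrier at ωB97M-V/def2-TZVP 30.8 kcal/mol: 0.0 kcal/mol apart, within the allowance; without the median added the miss is 1.3 kcal/mol; this step is itself among the 123 steps counted.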